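Let us begin with the groups that sit on and next to the reacting atoms in `N/[C:1](O)=[CH:9]\C[CH2:3][CH:6]=O>>N[C:1](O)([CH:6]=O)[CH:9]1C[CH2:3]1`. The steps of its class are taken from two public data sets and computed anew: those in which the same pattern of bonds between the same elements forms, breaks and changes in order. What do you see at C1? It carries an amino group and a hydroxyl group, and a double bond joins it to C9. And at C9? This carbon bears one hydrogen and is bonded to an unlabelled methylene, which you will want to keep an eye on. That methylene leads on to C3, a methylene of its own with two hydrogens. C3 is bonded to C6, and C6 is the carbon of an aldehyde group: it bears one hydrogen and a double bond to oxygen. You are looking, then, at an open chain of five carbons, with the amino and hydroxyl groups at one end and the aldehyde group at the other. The drawing shows no ring in this molecule.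

Which atoms react? Four of them: C1, C9, C3 and C6. The amino group, the hydroxyl group, the aldehyde oxygen and the unlabelled methylene keep the bonds they have. What happens at C6? C3-C6 breaks and C1-C6 forms. What happens at C3? C3-C9 forms. And the double bond? C1-C9 drops to a single bond. At the saddle point the reacting atoms form a ring of four atoms.

What is new in the product? You now have a three-membered ring of C9, C3 and the unlabelled methylene, and C1, outside that ring, bears the amino group, the hydroxyl group, the aldehyde group and the ring carbon C9.

Gas phase, electronic energies, barriers from the minimum at the reactant end of the path; the geometries come from B3LYP-D3(BJ)/def2-SVP. Between B3LYP/def2-SVP and B3LYP-D3(BJ)/def2-SVP this step's barrier moves by -0.9 kcal/mol: from 71.9 kcal/mol to 71.0 kcal/mol. The 256 steps of its class computed alike show -0.5 kcal/mol in the median for that change, eight of ten between -1.8 kcal/mol and +0.2 kcal/mol: this step lies inside that span. Between B3LYP/def2-SVP and B3LYP-D3(BJ)/def2-SVP the class's median move is small, -0.5 kcal/mol: on a next step of this class computed alike it is the allowance that counts: 1.3 kcal/mol around the barrier at B3LYP/def2-SVP with the median added, as in eight of ten or more of these steps. This step's own sum, 71.4 kcal/mol, misses its barrier at B3LYP-D3(BJ)/def2-SVP by 0.4 kcal/mol: within the allowance; with nothing added the two barriers lie 0.9 kcal/mol apart; this step is itself among the 256 steps counted.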